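`COC[C:7](=[O:4])[C:8](C)(C)[B:3](OC)OC`

The carbonyl carbon C7 of the ketone `COC[C:7](=[O:4])[C:8](C)(C)[B:3](OC)OC` carries a methoxymethyl group on one side and the carbon C8 on the other. C8 bears two methyl groups and the boron atom B3, and B3 bears two methoxy groups. The carbonyl oxygen O4 stands two bonds from C8 and three bonds from B3. The product as drawn is `COC[C:7]([O:4][B:3](OC)OC)=[C:8](C)C`, and both species contain the same atoms, so they are isomers. As drawn, from left to right, this step is a 1,3-shift of boron from carbon to oxygen in an alpha-boryl ketone. At boron, B3-C8 breaks and B3-O4 forms. In the chain between them, C7-O4 drops to a single bond and C8-C7 rises to a double bond. O4 now links C7 to B3, and B3 bears three oxygen atoms and no carbon. C8, with its two methyl groups, is now an alkene carbon, and the new double bond carries no hydrogen at either end: C7 bears the methoxymethyl group and O4. Barriers from the reactant at its lowest located minimum, in electronic energy, in the gas phase, on geometries optimised at B3LYP-D3(BJ)/def2-SVP. -1.2 kcal/mol: by so much this step's barrier moves from B3LYP-D3(BJ)/def2-SVP, 25.2 kcal/mol, to ωB97M-V/def2-TZVP, 24.0 kcal/mol. Over 65 steps of the class, computed alike, that change has a median of -1.8 kcal/mol; its middle eight tenths run from -2.7 kcal/mol to -0.8 kcal/mol: this step lies inside that span. Take the barrier at B3LYP-D3(BJ)/def2-SVP of a next step computed alike and add the median of its class; the barrier at ωB97M-V/def2-TZVP should lie within 1.0 kcal/mol of that: eight of ten or more of the counted steps lay inside. If nothing is added, this step's barrier at B3LYP-D3(BJ)/def2-SVP is 1.2 kcal/mol off the one at ωB97M-V/def2-TZVP; once the median is added the distance is 0.6 kcal/mol (the sum: 23.4 kcal/mol): within the allowance. This step is itself among the 65 steps counted.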